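Let us start with what is drawn on the board. The reactant is `NC(N)C(N)(N)C(=O)O`, with labels `N[CH:6](N)[C:5](N)(N)[C:8](=O)O`. C6 carries two amino groups and the hydrogen H6. Its neighbour C5 carries two further amino groups and the carboxyl carbon C8. The products are `N[C:6](N)=[C:5](N)N` and `O=[CH:8]O`. To get there, C6-H6 breaks, C8-H6 forms, C5-C8 breaks, and C5-C6 rises to a double bond. The atoms H6, C6, C5 and C8 make up a ring of four atoms at the transition state.

What would one say from the structures alone? The forecaster reasoned that a hydrogen passing through a four-membered arrangement while a carbon-carbon bond is cut should be costly. It reasoned that the amino groups would give back some of that cost, and the barrier it expected came from weighing the two. The forecaster argued that the two amino groups on C6 would support a cation there, so that H6 should leave as a hydride toward the carboxyl carbon. The forecaster thought that the amino groups on C5 would work against carbanion character at that carbon, so that the carbon-carbon cleavage should come afterwards. The path was therefore expected to pass through one transition state in a hydride-transfer stage and then a scission stage. The forecaster judged that the alkene would be a poor reward, so the transition state should be late.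

Now we walk along the path, and we need two conventions. For the energies, what follows is electronic energy at B3LYP-D3(BJ)/def2-SVP in the gas phase wherever nothing else is named, with each barrier counted from the minimum at the reactant end of the path. For the bonds, by bond order is meant the Wiberg bond order in the IAO basis.

We look at the start of the stretch, at where H6 stands between C6 and C8 and at the bond that ties C8 to C5: 1% into the stretch of the path in which the bonds change, the electronic energy at B3LYP-D3(BJ)/def2-SVP in the gas phase stands at 31.7 kcal/mol above the minimum at the reactant end of the path; C8-H6 is 1.88 Å long (bond order 0.06), C6-H6 is 1.16 Å long (0.83), C5-C8 is 1.55 Å long (0.90).

What is the height of the top? The calculation gives a barrier of 53.3 kcal/mol in electronic energy above the minimum at the reactant end of the path at B3LYP-D3(BJ)/def2-SVP in the gas phase. Beside it, on the same geometries, stands a barrier of 59.4 kcal/mol in electronic energy above the minimum at the reactant end of the path at ωB97M-V/def2-TZVP//B3LYP-D3(BJ)/def2-SVP in the gas phase. On the height: the blind forecast of 58.0 kcal/mol for the barrier in electronic energy above the minimum at the reactant end of the path at B3LYP-D3(BJ)/def2-SVP in the gas phase came out 4.7 kcal/mol too high.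

Where on the path is that top? In the calculation, the transition state comes at 16% of the stretch of the path in which the bonds change. On its position: the blind forecast that the transition state would be late does not hold: judged by how far the bond changes have come, the transition state is central.

Next we ask about the two bonds to H6. The calculation finds that along the path C6-H6 and C8-H6 change together. In figures, C6-H6 is half changed at 12% of the stretch of the path in which the bonds change, and C8-H6 is half changed at 15% of that stretch. The carbon-carbon bond has its own mark: C5-C8 is half changed at 71% of that stretch. On the sequence: the blind forecast that C6-H6 would change before C5-C8 along the path holds: along the path C6-H6 changes before C5-C8.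

Beyond the top, the thing to watch is the link between C5 and C8, with H6 now to be sought on the carboxyl carbon: 75% into the stretch of the path in which the bonds change, the electronic energy at B3LYP-D3(BJ)/def2-SVP in the gas phase stands at 26.6 kcal/mol above the minimum at the reactant end of the path; C8-H6 is 1.12 Å long (bond order 0.88), C6-H6 is 2.46 Å long (0.00), C5-C8 is 2.03 Å long (0.40).

That leaves the form of the whole path: the blind forecast that the path would run in two stages holds: the path runs in two stages through a single transition state, with no minimum between them.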